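`[CH:4]#[N+:5][CH2-:7].C[C:2]#[C:6]c1cccnc1>>C[C:2]1=[C:6](c2cccnc2)[CH2:7][N:5]=[CH:4]1`

`C[C:4]#[N+:5][CH2-:7].C[C:2]#[C:6]c1cccnc1>>C[C:4]1=[N:5][CH2:7][C:6](c2cccnc2)=[C:2]1C`

As drawn, from left to right, either reaction is a 1,3-dipolar cycloaddition of a nitrile ylide to an alkyne.

Same in the hydrogen member and the methyl member: the alkyne. Its C2 carries a methyl group and its C6 a pyridine ring, with the ring nitrogen two bonds from the point of attachment. The other partner is a nitrile ylide in both: C4 is triply bonded to N5, N5 has the formal plus charge, and N5 is joined to C7, a methylene end with the formal minus charge. Two bonds form, C4-C2 and C7-C6, and no bond breaks as drawn. So the C4 end of the ylide goes onto the methyl-bearing alkyne carbon, and the C7 end onto the pyridine-bearing one. The C2-C6 triple bond is drawn as a double bond in the product. The one change: C4 carries a hydrogen in the hydrogen member and a methyl group in the methyl member. That group stands directly on an atom that gains a bond. Each product is a five-membered ring with one nitrogen. Its ring atoms run C4, N5, C7, C6, C2, with C4 and N5 sharing a double bond and C7 as the ring methylene.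

Which barrier is the lower is said only for gaps over 1.0 kcal/mol; all barriers here are electronic energies in the gas phase; one set of geometries, from B3LYP-D3(BJ)/def2-SVP, serves both levels; the two barriers have one kind of zero: the separated molecules. At M06-2X/def2-TZVP the calculation gives 11.0 kcal/mol for the hydrogen member and 9.7 kcal/mol for the methyl member, a gap of 1.3 kcal/mol with the methyl member as the lower. For the hydrogen member the barrier at ωB97M-V/def2-TZVP is 10.5 kcal/mol, for the methyl member it is 9.4 kcal/mol; the gap is 1.1 kcal/mol, and the lower barrier is the methyl member's. The barriers move by -0.5 kcal/mol for the hydrogen member and by -0.3 kcal/mol for the methyl member between M06-2X/def2-TZVP and ωB97M-V/def2-TZVP; taken as the methyl member's barrier less the hydrogen member's, the gap is -1.3 kcal/mol at M06-2X/def2-TZVP and -1.1 kcal/mol at ωB97M-V/def2-TZVP, a move of 0.2 kcal/mol. Across 173 counted pairs of 185 reactions in this class, the same change of level moves a barrier by 0.4 kcal/mol in the median and a pair's gap by 0.2 kcal/mol, sizes without sign; eight of ten gaps move by 0.3 kcal/mol or less; where the gap is called at M06-2X/def2-TZVP, in 101 pairs, the order holds at ωB97M-V/def2-TZVP in 97, turns in none and is too close to call in 4; this pair is among those counted. If a further pair of this class is in question, take the gap at M06-2X/def2-TZVP as the estimate of the gap at ωB97M-V/def2-TZVP, usually to within 0.3 kcal/mol; a barrier by itself moves by 0.4 kcal/mol in the median, at least twice as far as a gap (0.2 kcal/mol); none of these numbers says how accurate either level is. Here the gap moves by 0.2 kcal/mol and so lies within the 0.3 kcal/mol that eight of ten keep; the methyl member has the lower barrier at M06-2X/def2-TZVP and at ωB97M-V/def2-TZVP alike: the order holds.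

How often such an estimate holds was counted on some computed cases of the class; for further cases it may hold less often.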